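`C[C@:5]12[CH:6]=[CH:3][C@H:4]([CH2:11][CH2:8]1)[C:7](C(F)(F)F)=[C:10]2[N+](=O)[O-]`

Note to self: one saddle point, many barriers. Start with the drawing. C5 carries a methyl group and sits next to C10, which carries the nitro group. C4 carries one hydrogen and sits next to C7, which carries the trifluoromethyl group. C4 and C5 are the bridgeheads, and the two-carbon bridge C11-C8 spans them. The ring that stays has two double bonds as drawn, C6-C3 and C7-C10.

The step as drawn: `C[C@:5]12[CH:6]=[CH:3][C@H:4]([CH2:11][CH2:8]1)[C:7](C(F)(F)F)=[C:10]2[N+](=O)[O-]>>C[c:5]1[cH:6][cH:3][cH:4][c:7](C(F)(F)F)[c:10]1[N+](=O)[O-].[CH2:11]=[CH2:8]`

C5-C8 and C4-C11 break, C11-C8 rises to a double bond, and the bridge leaves as ethylene. The step drawn here, read from left to right, is a retro-Diels-Alder loss of an alkene from a bicyclooctadiene to an arene.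

The forecaster reasoned that a new benzene ring would be worth a great deal. It thought that ethylene would be a small and entropically favored fragment. It concluded that the step would be clearly exothermic even in electronic energy alone. The forecaster reasoned that the nitro and trifluoromethyl groups would withdraw electron density and lower the barrier somewhat. It reasoned that the methyl group on C5 would weaken C5-C8 slightly.

How high is the climb, then? First the convention for these notes. Unless the sentence names something else, read every energy as electronic energy at ωB97M-V/def2-TZVP on geometries from B3LYP-D3(BJ)/def2-SVP in the gas phase and every barrier as measured from the reactant at its lowest located minimum.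

The climb to the saddle point comes out as a barrier of 35.8 kcal/mol in electronic energy above the reactant at its lowest located minimum at ωB97M-V/def2-TZVP//B3LYP-D3(BJ)/def2-SVP in the gas phase. The blind forecast of 31.0 kcal/mol for the barrier in electronic energy above the reactant at its lowest located minimum at ωB97M-V/def2-TZVP//B3LYP-D3(BJ)/def2-SVP in the gas phase turned out 4.8 kcal/mol too low.

Now the kinds of energy, one rung at a time, same saddle point throughout. With zero-point energy included, the calculation arrives at a barrier of 33.0 kcal/mol in electronic energy with zero-point energy above the reactant at its lowest located minimum at ωB97M-V/def2-TZVP//B3LYP-D3(BJ)/def2-SVP in the gas phase.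

The enthalpy of activation is the enthalpy of the saddle point minus that of the reactant, so each point gets its electronic energy, zero-point energy, thermal energy and pressure-volume term.

For this quantity the step shows a barrier of 33.3 kcal/mol in enthalpy above the reactant at its lowest located minimum at ωB97M-V/def2-TZVP//B3LYP-D3(BJ)/def2-SVP in the gas phase. The next rung is a barrier of 32.9 kcal/mol in free energy (harmonic, 1 atm) above the reactant at its lowest located minimum at ωB97M-V/def2-TZVP//B3LYP-D3(BJ)/def2-SVP in the gas phase. The standard state enters with a barrier of 32.9 kcal/mol in free energy (harmonic, 1 M) above the reactant at its lowest located minimum at ωB97M-V/def2-TZVP//B3LYP-D3(BJ)/def2-SVP in the gas phase. The treatment of the low modes brings a barrier of 32.8 kcal/mol in free energy (low modes after Grimme, 1 atm) above the reactant at its lowest located minimum at ωB97M-V/def2-TZVP//B3LYP-D3(BJ)/def2-SVP in the gas phase. The last rung of the ladder is a barrier of 32.8 kcal/mol in free energy (low modes after Grimme, 1 M) above the reactant at its lowest located minimum at ωB97M-V/def2-TZVP//B3LYP-D3(BJ)/def2-SVP in the gas phase.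

Now the level of theory, with the structures kept as they are. On the geometries optimised at B3LYP-D3(BJ)/def2-SVP, the saddle point's and those of the minima on both sides, the barrier in electronic energy above the reactant at its lowest located minimum in the gas phase comes to 28.6 kcal/mol at B3LYP-D3(BJ)/def2-SVP, 29.5 kcal/mol at B3LYP/6-31G(d), 32.3 kcal/mol at M06-2X/def2-TZVP and 35.8 kcal/mol at ωB97M-V/def2-TZVP.

Two pairs are worth writing down. Set against B3LYP-D3(BJ)/def2-SVP, B3LYP/6-31G(d)//B3LYP-D3(BJ)/def2-SVP moves the barrier, counted from the reactant at its lowest located minimum, by 0.9 kcal/mol: the two values count as about the same; both barriers are in electronic energy in the gas phase. Set against B3LYP-D3(BJ)/def2-SVP, M06-2X/def2-TZVP//B3LYP-D3(BJ)/def2-SVP raises the barrier, counted from the reactant at its lowest located minimum, by 3.7 kcal/mol; both barriers are in electronic energy in the gas phase.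

Last question: where does the step lead? The path closes with a -5.2 kcal/mol reaction energy in electronic energy between the minima at the two ends of the path at B3LYP-D3(BJ)/def2-SVP in the gas phase. The step also carries a 0.7 kcal/mol reaction energy in electronic energy between the minima at the two ends of the path at ωB97M-V/def2-TZVP//B3LYP-D3(BJ)/def2-SVP in the gas phase. The calculation ends on a 4.6 kcal/mol reaction energy in electronic energy between the separate, relaxed molecules of the two sides at ωB97M-V/def2-TZVP//B3LYP-D3(BJ)/def2-SVP in the gas phase. The blind forecast of -28.0 kcal/mol for the reaction energy in electronic energy between the separate, relaxed molecules of the two sides at ωB97M-V/def2-TZVP//B3LYP-D3(BJ)/def2-SVP in the gas phase turned out 32.6 kcal/mol too low.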